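Student: What has to be made and broken in `CC(=O)c1ccc([Se:7]C)cc1.C[C:4](=[O:2])[O:1][OH:6]>>CC(=O)c1ccc([Se@:7](C)=[O:6])cc1.C[C:4]([OH:2])=[O:1]`?

Tutor: Two bonds form, Se7-O6 and H6-O2, and two break, O6-H6 and O6-O1. As drawn, from left to right, this step is an oxidation of a selenide to the selenoxide by a peracid. Let us take the molecules one at a time. On the left stands a methyl aryl selenide, whose benzene ring carries an acetyl group para to Se7. Its partner is peracetic acid, in which O6 is the outer oxygen of the peroxide link, bonded to H6, and O1 is the inner one, bonded to C4. The same carbon, C4, also bears O2 as its carbonyl oxygen. On the right stands the selenoxide, in which O6 is drawn with a double bond to Se7. That selenium atom has two neighbours on the left and three on the right, and the product is drawn with a defined configuration at Se7. The second product is acetic acid, in which the former H6 is bonded to O2. The two oxygens on C4 have exchanged their roles as drawn: O2 was the carbonyl oxygen of the peracid and is now the hydroxyl oxygen of the acid, while O1 was a peroxide oxygen and is now the carbonyl oxygen. C4-O2 drops to a single bond. O1-C4 rises to a double bond. Every atom in the four structures is drawn without a formal charge.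

In this class two molecules become two others; both reaction energies are differences between the separate, relaxed molecules of the two sides, product side less reactant side; energies, geometries and harmonic frequencies alike come from B3LYP-D3(BJ)/def2-SVP, gas phase. This step has an electronic reaction energy of -23.3 kcal/mol; with zero-point energy it stands at -23.8 kcal/mol: a correction of -0.5 kcal/mol. Zero-point energy is what vibrations hold even at absolute zero: the correction is the product side's zero-point energy less the reactant side's. Over 2,071 computed steps of every class in which two molecules become two others (up to 23 non-hydrogen atoms), the middle one of the corrections is +1.2 kcal/mol; four in five stay between -0.2 kcal/mol and +1.8 kcal/mol; where no class is known, add 1.2 kcal/mol to the electronic reaction energy and keep a margin of 1.4 kcal/mol. A step run backwards has the opposite correction, though, so that estimate holds only for steps like those counted. The 36 steps counted for this class have their median correction at -0.3 kcal/mol, and four in five of the corrections lie between -0.5 kcal/mol and -0.1 kcal/mol; this step's own correction lies at the lower end of that range. With the class known, take 0.3 kcal/mol off a further step's electronic reaction energy to get the one with zero-point energy, with a margin of 0.2 kcal/mol, that range's farthest reach from its median; what the margin covers is the correction's spread, not the error of a reaction energy. For this step the count of molecules alone leads to -22.1 kcal/mol, the calculation to -23.8 kcal/mol: a gap of 1.7 kcal/mol, outside the count's margin of 1.4 kcal/mol. The class's rule on this step: -23.3 kcal/mol less 0.3 kcal/mol gives -23.6 kcal/mol, 0.2 kcal/mol from the computed -23.8 kcal/mol, inside the class's margin of 0.2 kcal/mol; here the class's rule comes nearer.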